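How close do the two reacting carbons come at the transition state, and what does it cost to bring them there? Here is the step as drawn: `O[C@H]1[C@@H]([C@H]([C@H](c2ccc(c(Cc3ncc(-[c:6]4ccs[cH:1]4)s3)c2)Br)O[C@@H]1CO)O)O.[CH3:5]>>[C:6]1(c2sc(nc2)Cc2cc(ccc2Br)[C@@H]2O[C@H](CO)[C@@H](O)[C@@H]([C@H]2O)O)[C@@H:1]([CH3:5])SC=C1`. The drawing shows an attack of a small carbon radical on a carbon of a five-membered aromatic ring.

Read the structures with me. C5 is the carbon of the methyl radical. C1 is a ring carbon with one hydrogen, bonded to the ring sulfur and to C6. C6 carries a second five-membered ring, with nitrogen and sulfur in it. Beyond that ring, a methylene link joins a brominated benzene ring, which bears a six-membered oxygen ring with hydroxyl groups.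

Which bonds change? One bond forms, C1-C5, and none breaks. C6-C1 drops to a single bond. In the product, C1 carries the methyl group and its hydrogen, and the unpaired electron is drawn on C6.

So what do you ask of the transition state? How long is the new bond there, and how long is the ring bond next to it? You find C1-C5 measuring 2.30 Å in the transition state, with C6-C1 at 1.39 Å at the saddle point. The reactant shows C6-C1 at 1.37 Å in the path's first minimum. The product shows C6-C1 of length 1.51 Å at the end of the path, alongside C1-C5 at 1.53 Å at the product end of the path.

Now the cost. From here on, numbers mean gas-phase free energy (298 K and 1 atm, Grimme's treatment of low modes), measured from the isolated molecules. The source of the energies and geometries is OrbMol v2 (a neural network potential). How high is the step? The computation yields a barrier of 16.8 kcal/mol. And how do the two sides compare? The step comes out with a -18.7 kcal/mol reaction energy between the separated, relaxed molecules of the two sides. The path began from one starting conformer. The potential approximates ωB97M-V/def2-TZVPD. One shift fitted to DFT on like steps raised the energy of the separated reactants by four tenths of a kcal/mol.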